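For the bonds to be made and broken between the labelled atoms, start from the drawing: `CC(C)C[C:3]#[N+:9][N-:7]/[CH:6]=[N:2]/C>>CC(C)C[c:3]1[n:2](C)[cH:6][n:7][n:9]1`. The step drawn here, read from left to right, is a ring closure of an N-imidoyl nitrile imine to a 4H-1,2,4-triazole. One bond has to be made, C3-N2, and none has to be broken outright. The reactant is an open chain. C3 carries an isobutyl group and is triple-bonded to N9, which bears a formal plus charge. N9 is singly bonded to N7, which bears a formal minus charge. N7 is singly bonded to C6, a carbon with one hydrogen, and C6 is double-bonded to N2, which carries a methyl group. C3 and N2, the two ends of this chain, are the atoms that have to meet. In the product they are joined, and a five-membered ring of C3, N2, C6, N7 and N9 closes, with both formal charges gone. Written with localised bonds, C3-N9 drops to a double bond, N7-C6 rises to a double bond, and C6-N2 drops to a single bond. N2 now holds its methyl group and two ring bonds. Geometries from B3LYP-D3(BJ)/def2-SVP; on them electronic energies in the gas phase, barriers from the reactant at its lowest located minimum. -0.9 kcal/mol: by so much this step's barrier moves from B3LYP-D3(BJ)/def2-SVP, 7.4 kcal/mol, to B3LYP-D3(BJ)/def2-TZVP, 6.5 kcal/mol. The class's own record, 65 steps computed alike: a median move of -0.2 kcal/mol, eight of ten from -0.5 kcal/mol to +0.2 kcal/mol: this step lies under the lower end of that span. At -0.2 kcal/mol the class's median move adds little, so the allowance matters most; take the barrier at B3LYP-D3(BJ)/def2-SVP of a next step computed alike and add the median of its class; the barrier at B3LYP-D3(BJ)/def2-TZVP should lie within 0.4 kcal/mol of that: eight of ten or more of the steps counted came within the allowance. Before anything is added, this step's two barriers stand 0.9 kcal/mol apart; after the median is added the sum, 7.2 kcal/mol, stands 0.7 kcal/mol away, outside the allowance. This step does not belong to the 65 steps counted.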